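`C[C:6](=O)[O:9]/[CH:8]=[N:2]/c1ccc(Br)cc1`

N2-C6 to be made, O9-C6 to be broken: those are the two bonds to find in `C[C:6](=O)[O:9]/[CH:8]=[N:2]/c1ccc(Br)cc1>>C[C:6](=O)[N:2](c1ccc(Br)cc1)[CH:8]=[O:9]`. The step drawn here, read from left to right, is a Mumm rearrangement. What is the reactant? It is one molecule in which an acetyl group, with C6 as its carbonyl carbon, sits on O9, O9 sits on the carbon C8, and C8 carries a double bond to N2. What else stands at the reacting atoms? C6 bears its methyl group and its carbonyl oxygen, C8 bears one hydrogen, and N2 bears an aryl group, a benzene ring with bromine para to the nitrogen. Now read across the arrow. O9-C6 breaks and N2-C6 forms in the same step. And the two bonds at C8? C8-O9 rises to a double bond, and C8-N2 drops to a single bond. What is new in the product `C[C:6](=O)[N:2]([CH:8]=[O:9])c1ccc(Br)cc1`? N2 now bears the acetyl group and a formyl group, made up of C8 and O9, beside its aryl group. One level throughout, B3LYP-D3(BJ)/def2-SVP, gas phase, geometries and harmonic frequencies included; in this class one molecule passes through the saddle point; each barrier is taken from the reactant at its lowest located minimum. Zero-point energy is what a molecule's vibrations keep at absolute zero; a barrier takes in its change from starting point to saddle point. This step's barrier is 22.6 kcal/mol in electronic energy and 21.8 kcal/mol with zero-point energy: a correction of -0.8 kcal/mol. A median correction of -0.8 kcal/mol comes from 155 counted steps of the class; the range -1.1 kcal/mol to -0.6 kcal/mol covers four of five; the step told here lies inside that range. With 0.8 kcal/mol taken off, the electronic barrier met the barrier with zero-point energy within 0.3 kcal/mol in at least four of five counted steps; the same serves for a further step of the class. Checked on this step itself: 21.8 kcal/mol from the rule, 21.8 kcal/mol from the calculation, a distance of 0.0 kcal/mol, inside the margin.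

How often such an estimate holds was counted on some computed cases of the class; for further cases it may hold less often.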